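The job in `CC[C@@H:1]([CH:3]=[CH2:5])[S:6][C:9]#[N:4]>>CC/[CH:1]=[CH:3]/[CH2:5][N:4]=[C:9]=[S:6]` is to make N4-C5 and to break S6-C1, and the six atoms S6, C1, C3, C5, N4 and C9 make up the ring of the transition state. The starting material is a thiocyanate on an open carbon chain. S6 is bound to C1 and to C9, and C9 carries N4 through a triple bond, as the cyano group. C1 is a stereocentre: besides S6 it bears a hydrogen, an ethyl group and the alkene carbon C3, whose double bond runs to the terminal methylene carbon C5. In the product, an isothiocyanate, C1-C3 rises to a double bond, drawn in the (E) form, and C3-C5 drops to a single bond. C9-S6 rises to a double bond, and N4-C9 goes from triple to double. C5 is now a methylene group bearing N4, and the chain N4, C9, S6 ends in sulfur.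

Of this reaction's class 35 reactions are computed by us and summarised on a card (the numbers of one class's reactions, counted together); each is, as drawn, a [3,3]-sigmatropic rearrangement of an allylic cyanate or thiocyanate to an isocyanate or isothiocyanate; without exception they start from an allyl thiocyanate; of each the card counts the path that forms the new stereogenic double bond in the (E) form. The level is ωB97M-V/def2-TZVP//B3LYP-D3(BJ)/def2-SVP in the gas phase, the energies are electronic, and a barrier counts from the minimum at the reactant end of the path. With 22.8 kcal/mol as their median, eight of ten of the card's barriers fall between 22.5 kcal/mol and 25.4 kcal/mol. Estimating each member by the median of all the others gives a mean absolute error of 1.0 kcal/mol, and 74% of the members come out within two kcal/mol. For this reaction the estimate, the median of the other members, is 22.8 kcal/mol. Computed for this reaction itself, the barrier is 25.4 kcal/mol. This reaction's barrier falls at the upper edge of the span of eight of ten of the card's barriers, within 0.1 kcal/mol of that end. The estimate is 2.6 kcal/mol too low; this miss is larger than the card's mean error, 1.0 kcal/mol. At the saddle point, eight of ten of the card's reactions show N4-C5 at 2.16 Å to 2.25 Å; estimate 2.24 Å, calculation 2.17 Å; eight of ten of the card's reactions show S6-C1 at 2.60 Å to 2.69 Å; estimate 2.65 Å, calculation 2.63 Å.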